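The diene `[CH2:6]=[CH:5][C:4](=[CH2:2])C(F)(F)F` carries a trifluoromethyl group on C4, one of its two inner carbons; the other inner carbon, C5, bears only hydrogen, and both ends, C2 and C6, are methylene groups. The partner `[CH2:9]=[C:1](Cl)C=O` has a double bond between C1 and C9. C1 holds a chlorine atom and the aldehyde group, while C9 is an unsubstituted methylene end. Written with labels, the step is `FC(F)(F)[C:4]([CH:5]=[CH2:6])=[CH2:2].O=C[C:1](Cl)=[CH2:9]>>O=C[C@@:1]1(Cl)[CH2:6][CH:5]=[C:4](C(F)(F)F)[CH2:2][CH2:9]1`.

The product tells which atoms must meet. C6-C1 forms and C2-C9 forms, so the methylene end next to the unsubstituted C5 becomes joined to the carbon with chlorine and the aldehyde group, and the methylene end next to C4 becomes joined to C9. C6-C5 drops to a single bond, C4-C2 drops to a single bond and C1-C9 drops to a single bond, while C5-C4 rises to a double bond. The drawn product is a cyclohexene in which the trifluoromethyl group stands on the ring double bond and C1 has become a stereocentre with four different neighbours. At the saddle point the reacting atoms form a ring of six atoms, the diene is s-cis, and the approach is exo.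

The saddle point and the minima on both sides were optimised at B3LYP-D3(BJ)/def2-SVP in the gas phase; every other level enters as a single point on those structures. Three things are open. How high is the barrier at the level of the geometries? What does each of the other levels give for it? How much energy does the ring closure release? On the convention, what follows is electronic energy at B3LYP-D3(BJ)/def2-SVP in the gas phase wherever nothing else is named, with each barrier counted from the separated molecules.

For the climb to the saddle point, the barrier in electronic energy above the separated molecules in the gas phase, always with the saddle point and the minima on both sides as optimised at B3LYP-D3(BJ)/def2-SVP, comes to 7.5 kcal/mol at B3LYP-D3(BJ)/def2-SVP, 7.5 kcal/mol at B3LYP-D3(BJ)/6-31G(d), 12.8 kcal/mol at M06-2X/6-311+G(d,p) and 11.9 kcal/mol at M06-2X/6-31G(d).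

The reaction energies come in the same order of levels. The level of the geometries yields a -51.4 kcal/mol reaction energy in electronic energy between the separate, relaxed molecules of the two sides at B3LYP-D3(BJ)/def2-SVP in the gas phase. The next single point has a -50.5 kcal/mol reaction energy in electronic energy between the separate, relaxed molecules of the two sides at B3LYP-D3(BJ)/6-31G(d)//B3LYP-D3(BJ)/def2-SVP in the gas phase. Then come a -52.6 kcal/mol reaction energy in electronic energy between the separate, relaxed molecules of the two sides at M06-2X/6-311+G(d,p)//B3LYP-D3(BJ)/def2-SVP in the gas phase and a -55.5 kcal/mol reaction energy in electronic energy between the separate, relaxed molecules of the two sides at M06-2X/6-31G(d)//B3LYP-D3(BJ)/def2-SVP in the gas phase.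

What remains is each shift of the barrier against the level of the geometries. To begin, in electronic energy in the gas phase, the change from B3LYP-D3(BJ)/def2-SVP to B3LYP-D3(BJ)/6-31G(d)//B3LYP-D3(BJ)/def2-SVP moves the barrier, counted from the separated molecules, by 0.1 kcal/mol, which counts as about the same. Next, in electronic energy in the gas phase, the change from B3LYP-D3(BJ)/def2-SVP to M06-2X/6-311+G(d,p)//B3LYP-D3(BJ)/def2-SVP raises the barrier, counted from the separated molecules, by 5.3 kcal/mol. Finally, in electronic energy in the gas phase, the change from B3LYP-D3(BJ)/def2-SVP to M06-2X/6-31G(d)//B3LYP-D3(BJ)/def2-SVP raises the barrier, counted from the separated molecules, by 4.4 kcal/mol.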